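At the reacting atoms of `Fc1ccc([C:8]#[N+:7][CH2-:2])cc1.FC(F)(F)[C:9]#[N:4]>>Fc1ccc([C:8]2=[N:7][CH2:2][N:4]=[C:9]2C(F)(F)F)cc1`, C8 carries a para-fluorophenyl ring, C9 a trifluoromethyl group and C2 two hydrogens, while N4 is bonded to C9 alone. As drawn, from left to right, this step is a 1,3-dipolar cycloaddition of a nitrile ylide to a nitrile.

The molecule on the left, `[CH2-:2][N+:7]#[C:8]c1ccc(F)cc1`, is the nitrile ylide, built around a chain of three heavy atoms: C8 is drawn with a triple bond to N7, and N7 with a single bond to C2. Formal charges stand on two of these atoms, plus on N7 and minus on C2, and the molecule as a whole is neutral. Its partner, `[N:4]#[C:9]C(F)(F)F`, is trifluoroacetonitrile, an uncharged molecule whose cyano group is made up of C9 and N4, joined by a triple bond. The product, `Fc1ccc([C:8]2=[N:7][CH2:2][N:4]=[C:9]2C(F)(F)F)cc1`, is a five-membered ring of three carbons and two nitrogens, and it is drawn with no formal charges. Two bonds form, and both are drawn single: C8-C9 joins the carbon bearing the aryl ring to the nitrile carbon, and C2-N4 joins the methylene end of the ylide to the nitrile nitrogen. No bond is lost outright. C9-N4, triple on the left, is drawn double in the ring, and the link between C8 and N7 likewise passes from a triple to a double line in the drawing. C2 ends up as a methylene carbon bonded to two nitrogens, N7 and N4.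

All energies are electronic energies in the gas phase; reaction energies are differences between the separate, relaxed molecules of the two sides; both levels are run on one set of geometries, from B3LYP-D3(BJ)/def2-SVP. From B3LYP-D3(BJ)/def2-SVP to B3LYP-D3(BJ)/def2-TZVP this step's reaction energy goes from -70.4 kcal/mol to -64.0 kcal/mol; that is a shift of +6.4 kcal/mol. Among the 39 steps counted for this class, the median shift is +6.0 kcal/mol, with eight of ten between +5.2 kcal/mol and +6.6 kcal/mol; this step is among those counted and lies inside that span. For a further step in this class, add 6.0 kcal/mol to its reaction energy at B3LYP-D3(BJ)/def2-SVP to estimate the one at B3LYP-D3(BJ)/def2-TZVP, give or take 0.8 kcal/mol (how far the span above reaches from its median); it is the shift's spread that the margin measures: how near either level comes to the true value is another matter. On this step: -70.4 kcal/mol plus 6.0 kcal/mol gives -64.4 kcal/mol, against -64.0 kcal/mol at B3LYP-D3(BJ)/def2-TZVP; 0.4 kcal/mol apart, inside the margin. This step's reaction energy is better taken from ωB97M-V/def2-TZVP, which on the same geometries gives -73.1 kcal/mol.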